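At the reactant end of the path, before any bond has started to change, two neutral molecules are present, and the reaction as drawn is `CCO[C:8]#[CH:3].C[BH:4]C>>CCO[C:8](=[CH2:3])[B:4](C)C`. The alkyne `[CH:3]#[C:8]OCC` has a carbon-carbon triple bond between C8 and C3. C8 bears an ethoxy group through its oxygen atom, and C3 is the terminal carbon of the alkyne, with one hydrogen atom of its own. The borane `C[BH:4]C` has a boron atom, B4, that carries two methyl groups and the hydrogen atom H4. The product `C=C(OCC)B(C)C` holds all the atoms of both molecules in one structure.

As drawn, from left to right, this step is a hydroboration of an alkyne by a free monomeric borane, boron and hydrogen adding to one side over four centres.

Four atoms carry the change: C8, C3, B4 and H4. Three bonds are drawn as forming or breaking. C8-B4 forms, and it joins the boron atom to the alkyne carbon that bears the ethoxy group. C3-H4 forms, and it places the hydrogen atom from boron on the terminal carbon. B4-H4 breaks. Between the two alkyne carbons, C8-C3 is drawn triple in the alkyne and double in the product.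

The groups at the reacting atoms are these. On C8 stands the ethoxy oxygen, which is bonded to C8 on both sides of the arrow, and the ethyl group stands on that oxygen, one atom away from the reacting carbon. On C3 stands the original hydrogen atom, which remains in place. On B4 stand the two methyl groups, which also remain in place. The bonds within these groups are drawn alike on both sides.

The product can be read atom by atom. C3 is now a methylene end, bearing the former H4 and its original hydrogen atom and joined to C8 by the double bond. C8 is bonded to the ethoxy oxygen, to B4 and to C3, so oxygen and boron stand on the same carbon. B4 is bonded to three carbon atoms: the two methyl carbons and C8.

At B3LYP-D3(BJ)/def2-SVP in the gas phase: electronic energies, counted from the complex of the two partners; a bond's progress is the share made of its change in Wiberg bond order between the path's two ends.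

The step has a barrier of 6.2 kcal/mol and a reaction energy of -56.8 kcal/mol.

The saddle point has C8-B4 at 1.79 Å (bond order 0.49), C3-H4 at 1.95 Å (bond order 0.09) and B4-H4 at 1.24 Å (bond order 0.80).

On the mean the three forming and breaking bonds have come 24% of their way at the saddle point; the 92 steps of its class computed alike show a median of 28%, eight of ten between 21% and 34%: this step lies inside that span.

Up to a reaction energy of -48.9 kcal/mol, their median, these steps make up the more downhill half, with saddle points at a median of 26%; the other half at 29%: 3 points apart, the more downhill half the less far along, but step by step the tie is weak (a correlation of +0.27 between reaction energy and progress; under +0.50): in this class the two halves do not part clearly; this step is of the more downhill half.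

Beside two other classes computed alike, from the most downhill on, each with its median reaction energy and the median of how far the bonds have come at its saddle points: this step's class, 92 steps: -48.9 kcal/mol, 28%; a Chapman rearrangement, 144 steps: -18.8 kcal/mol, 46%; a cheletropic loss of sulfur dioxide from a 2,7-dihydrothiepine 1,1-dioxide to a hexa-1,3,5-triene whose middle double bond is cis along the chain, 106 steps: +12.3 kcal/mol, 64%.

In this step's class the bonds have come within 7 points of the class's median in eight of ten or more of the steps: so much to allow for on a next step of the class. At the more reliable ωB97M-V/def2-TZVP the median reaction energy for the cheletropic loss of sulfur dioxide from a 2,7-dihydrothiepine 1,1-dioxide to a hexa-1,3,5-triene whose middle double bond is cis along the chain would be about +22 kcal/mol in place of +12.3 kcal/mol.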